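A: Read the groups off the left side of `O=[S@:8]1[CH2:6][CH:9]=[CH:5][C@H:1](c2ccc(Br)cc2)[O:2]1>>O=[S:8]=[O:2].Brc1ccc(/[CH:1]=[CH:5]/[CH:9]=[CH2:6])cc1`: C1 carries a para-bromophenyl group and one hydrogen, and it is bonded to the ring oxygen O2.

B: And on the other side of that oxygen?

A: O2 is bonded to S8, which also carries a doubly bonded oxygen outside the ring and the methylene carbon C6.

B: What lies between C6 and C1?

A: C9 and C5, joined by the ring's double bond, with C9 on the methylene side and C5 beside the carbon that bears the aryl group. That closes a ring of six atoms as drawn: C1, O2, S8, C6, C9, C5.

B: Any stereocentres?

A: Two are drawn, C1 and S8, and the right side of the reaction has none. There the double bond C5-C1 is drawn trans.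

B: Which bonds have to go to get from the ring to the two fragments?

A: Two bonds break, C6-S8 and C1-O2. Sulfur then stands with O2 and its other oxygen as sulfur dioxide, `O=S=O`, and the four carbons with the aryl group make up the diene `C=C/C=C/c1ccc(Br)cc1`.

B: And the bonds that stay?

A: They change order. O2-S8 rises to a double bond. C6-C9 and C5-C1 each rise to a double bond, and C9-C5 drops to a single bond.

B: Does all of that belong to a single step?

A: Yes, all six bond changes lie in the same step, and at the transition state the reacting atoms form a ring of six atoms, with an exo shape.

B: How high is the barrier of that step?

A: Each number in a solvent rests on single points at the gas-phase geometries, in electronic energy at B3LYP-D3(BJ)/def2-SVP, and is set against the gas phase; the barrier is counted from the minimum at the reactant end of the path; up to 0.5 kcal/mol counts as about the same. The calculation finds a barrier of 15.5 kcal/mol in the gas phase.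

B: Acetonitrile lowers the barrier by 0.6 kcal/mol in the conductor-like model and lowers it by 0.5 kcal/mol in SMD: the second counts as about the same as in the gas phase.

A: Toluene lowers the barrier by 0.3 kcal/mol in the conductor-like model and lowers it by 0.2 kcal/mol in SMD: both count as about the same as in the gas phase.

B: In the conductor-like model the barrier comes out about the same in acetonitrile and in toluene: 0.3 kcal/mol apart.

A: The charges are IAO charges.

B: The labelled atoms are the four carbons C1, C5, C9 and C6 of the ring with its O2 and S8, and the bonds that change at them are C6-S8 and C1-O2, which break, C6-C9, C5-C1 and O2-S8, which rise to double bonds, and C9-C5, which drops to a single bond.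

A: At the transition state the labelled atoms bear about as much charge, signs aside, as at the reactant end of the path. Of every 100 steps computed alike whose labelled atoms bear about as much charge, signs aside, at the transition state, acetonitrile in the conductor-like model lowers the barrier in 46, leaves it about the same in 36 and raises it in 18: this step is one of the 46 with the lower barrier; in SMD acetonitrile leaves this step's barrier about the same.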